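`C[C:6]1(C)[CH:2]=[C:5](Oc2ccccc2)[CH:7]=[CH:4][S:1]1>>C[C:6](C)=[CH:2]/[C:5](Oc1ccccc1)=[CH:7]\[CH:4]=[S:1]`

`C[C:6]1(C)[CH:2]=[C:5](c2ccc(Br)cc2)[CH:7]=[CH:4][S:1]1>>C[C:6](C)=[CH:2]/[C:5](c1ccc(Br)cc1)=[CH:7]\[CH:4]=[S:1]`

One class holds both reactions shown: taken from left to right as drawn, either one is a six-electron ring opening of a 2H-thiopyran, in which the bond from sulfur to the saturated ring carbon breaks, to an open-chain thiocarbonyl compound with a cis middle double bond.

One group separates the two reactions: C5 bears a phenoxy group in the phenoxy member and a 4-bromophenyl group in the 4-bromophenyl member. The left-hand side of each reaction is a ring of six atoms, one sulfur and five carbons, and C6, which bears two methyl groups, is bonded to S1 in that ring. The ring atoms run from S1 through C6, C2, C5, C7 and C4 and back to S1. The right-hand side of each reaction is an open chain with C6 at one end and S1 at the other. S1-C6 breaks. C6-C2, C5-C7 and S1-C4 each rise to a double bond, while C2-C5 and C7-C4 each drop to a single bond. In the phenoxy member, an oxygen atom links C5 to a phenyl ring. In the 4-bromophenyl member, a carbon of the benzene ring is bonded directly to C5, and the bromine stands at the ring position opposite that carbon. On both sides of both reactions, the group sits on C5, an atom of C2-C5 and C5-C7. C2 stands between C5 and C6, and C7 and C4 stand between C5 and S1.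

Right-hand side less left-hand side, taken between the reactant and the product, each at its lowest located minimum: that is either member's reaction energy; the reaction energies compared are electronic ones, for the gas phase; the same structures, those optimised at B3LYP-D3(BJ)/def2-SVP, are used at both levels; which member has the lower, that is the more negative, reaction energy is said only for differences above 1.0 kcal/mol. The phenoxy member's reaction energy at B3LYP-D3(BJ)/def2-SVP amounts to 10.6 kcal/mol, the 4-bromophenyl member's to 14.5 kcal/mol; the two differ by 3.9 kcal/mol, with the phenoxy member the lower. The reaction energies at B3LYP-D3(BJ)/def2-TZVP are 10.0 kcal/mol (the phenoxy member) and 14.3 kcal/mol (the 4-bromophenyl member): a difference of 4.3 kcal/mol, and the phenoxy member lies lower. The 4-bromophenyl member's reaction energy less the phenoxy member's equals the energy of an exchange on paper, in which the 4-bromophenyl member's reaction runs forwards and the phenoxy member's backwards. The step from B3LYP-D3(BJ)/def2-SVP to B3LYP-D3(BJ)/def2-TZVP changes the reaction energy of the phenoxy member by -0.6 kcal/mol and that of the 4-bromophenyl member by -0.2 kcal/mol; the difference reads +3.9 kcal/mol at B3LYP-D3(BJ)/def2-SVP and +4.3 kcal/mol at B3LYP-D3(BJ)/def2-TZVP and so changes by 0.4 kcal/mol. For this class the count runs over 263 pairs, which draw on 242 reactions: signs aside, the median is 0.6 kcal/mol for a reaction energy's shift and 0.4 kcal/mol for a difference's change, and 0.7 kcal/mol bounds the change in eight pairs out of ten; of 222 pairs with a lower member at B3LYP-D3(BJ)/def2-SVP, that member is still the lower at B3LYP-D3(BJ)/def2-TZVP in 216, the other one in none, and the call is too close in 6; this pair was itself counted for the class. Looking ahead to the next pair of this class, the difference at B3LYP-D3(BJ)/def2-SVP is kept as the estimate at B3LYP-D3(BJ)/def2-TZVP, with 0.7 kcal/mol either way covering eight cases out of ten; the ranking is kept in 216 of 222 ranked pairs; one reaction energy alone shifts by 0.6 kcal/mol in the median, more than the 0.4 kcal/mol of a difference but short of double; the accuracy of either level is not what these counts test. For this pair the rule is off by 0.4 kcal/mol, a miss within the 0.7 kcal/mol that covers eight pairs in ten; the phenoxy member stays the lower member, at B3LYP-D3(BJ)/def2-SVP and at B3LYP-D3(BJ)/def2-TZVP.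

How often such an estimate holds was counted on some computed cases of the class; for further cases it may hold less often.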